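Two groups sit next to the reacting atoms of `C/[C:7]([N:1]=[N+:4]=[N-:6])=[N:2]\c1ccco1`. A methyl group sits on C7, and a furan ring sits on N2, joined to it through the ring carbon next to the furan oxygen. C7 also carries the azide group, attached through N1. That group runs as a chain from N1 through N4 to N6, with a formal positive charge on N4, a formal negative charge on N6, and N6 as its open end. C7 and N2 are joined by a double bond, drawn with the methyl group and the furan ring on the same side of it. The azide group therefore stands on the side opposite the furan ring. Read from N2, the atoms N2, C7, N1, N4 and N6 form an open chain of five.

In the reaction, the two ends of this chain meet: the new bond N2-N6 forms and closes a five-membered ring of C7, N1, N4, N6 and N2. No bond breaks. Within the ring, C7-N1, drawn single in the reactant, gains double-bond character, while N2-C7, drawn double in the reactant, gives up double-bond character.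

The product, `C[c:7]1[n:1][n:4][n:6][n:2]1-c1ccco1`, is a ring of one carbon and four nitrogens, and it carries no formal charges. The methyl group stays on C7, now the ring carbon between N1 and N2. The furan ring stays on N2, now the ring nitrogen between C7 and N6, and it is still attached through the same furan carbon. N1, N4 and N6 carry no substituent.

31 reactions that we have computed ourselves make up a card of this reaction's class: each, as drawn, an azide-tetrazole ring closure, each with a path that joins its two ends; all of them start from an acetimidoyl azide. A barrier counts from the minimum at the reactant end of the path; all energies are electronic, at ωB97M-V/def2-TZVP//B3LYP-D3(BJ)/def2-SVP in the gas phase. Eight of ten barriers of the card lie between 13.7 kcal/mol and 15.7 kcal/mol; the median is 15.1 kcal/mol. How far such an estimate carries, the members show: left out in turn and given the median of the others, they are missed by 0.8 kcal/mol on the mean; for 97% of them the estimate lies within two kcal/mol. Left out in its turn, this reaction is given 15.0 kcal/mol. Computed for this reaction itself, the barrier is 15.6 kcal/mol. Among the card's barriers this one lies at the upper edge of the span that holds eight of ten. The estimate is 0.6 kcal/mol too low; this miss is about as large as the card's mean error, 0.8 kcal/mol. At the saddle point, for N2-N6 eight of ten of the card's reactions have 2.13 Å to 2.19 Å, the card estimates 2.16 Å, and the calculation gives 2.07 Å. Judged by how far the bond changes have come, the transition state is early.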